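The step as drawn, `FC(F)(F)/[CH:4]=[CH:5]/[CH:1]=[CH:3]/CCC/[CH:6]=[CH:8]/Cl>>FC(F)(F)[C@@H:4]1[CH:5]=[CH:1][C@@H:3]2CCC[C@@H:6]2[C@H:8]1Cl`, places a trifluoromethyl group on C4 and a chlorine on C8, and a chain of three methylene groups links C3 to C6. In the reactant, C4 is doubly bonded to C5, C1 to C3 and C6 to C8, while a single bond joins C5 to C1. Two bonds form, C4-C8 and C3-C6. C5-C1 rises to a double bond, and C4-C5, C1-C3 and C8-C6 drop to single bonds. The product `FC(F)(F)[C@@H]1C=C[C@@H]2CCC[C@@H]2[C@H]1Cl` holds a six-membered ring fused to a five-membered ring. As drawn, from left to right, this step is an intramolecular Diels-Alder reaction.

From these structures the forecaster reasoned that the trifluoromethyl group would draw electron density out of its end of the chain and that the chlorine would be a weak perturbation. Neither partner should be strongly activated toward the other, and that should tell on the barrier. The forecaster assumed that the tether would remove some of the cost of bringing the reacting ends together. The tether should also hold C3 and C6 close, so C3-C6 should form before C4-C8. The forecaster argued that the trifluoromethyl group and the chlorine would slow the closure at C4-C8. Both bonds should still form across a single transition state, with no intermediate in between. The forecaster concluded that this transition state would lie near the middle of the path.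

The calculation can now be followed along the path. Unless something else is named, barriers are counted from the minimum at the reactant end of the path and given in electronic energy, in the gas phase, at B3LYP-D3(BJ)/def2-SVP. The bond orders are of Wiberg's kind, in the IAO basis.

Where on the path does the transition state lie? 46% of the stretch of the path in which the bonds change lies before the transition state. Attention goes to C4-C8 and C3-C6 at that saddle point, where 46% of the way along the stretch of the path in which the bonds change, the electronic energy at B3LYP-D3(BJ)/def2-SVP in the gas phase lies 23.8 kcal/mol above the minimum at the reactant end of the path; C4-C8 measures 2.28 Å (bond order 0.35), C3-C6 measures 2.20 Å (0.37). As for the place of the saddle point, the blind forecast that the transition state would be central does not hold: early or late is judged here by the bond orders: on average the two forming bonds have come 37% of their way at the transition state (early under 40%, late over 60%), which makes it early; the place on the way, in per cent of the stretch, is a second measure.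

How do the two forming bonds stand against each other? C3-C6 and C4-C8 are about equally far along at the transition state. C3-C6 reaches half of its change at 53% of the stretch of the path in which the bonds change, and C4-C8 reaches half of its change at 55% of that stretch. On the sequence, the blind forecast that C3-C6 would change before C4-C8 along the path stays open: the calculation does not settle it. The forecast that the path would run in one stage holds: the path runs in one stage.

How high is the climb? The climb comes out as a 28.9 kcal/mol barrier above the minimum at the reactant end of the path, in electronic energy at ωB97M-V/def2-TZVP//B3LYP-D3(BJ)/def2-SVP in the gas phase. Beside it stands a 23.8 kcal/mol barrier above the minimum at the reactant end of the path, in electronic energy at B3LYP-D3(BJ)/def2-SVP in the gas phase. The blind forecast of 27.0 kcal/mol for the barrier in electronic energy above the minimum at the reactant end of the path at B3LYP-D3(BJ)/def2-SVP in the gas phase came out 3.2 kcal/mol too high.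

The next stop on the path again concerns C4-C8 and C3-C6: 98% of the way along the stretch of the path in which the bonds change, the electronic energy at B3LYP-D3(BJ)/def2-SVP in the gas phase lies 17.3 kcal/mol below the minimum at the reactant end of the path; C4-C8 measures 1.72 Å (bond order 0.92), C3-C6 measures 1.66 Å (0.93). From the point at 98% of that stretch the energy has 19.8 kcal/mol yet to fall to the minimum at the product end of the path. The calculation gives a reaction energy that comes to -37.1 kcal/mol between the minima at the two ends of the path, in electronic energy at B3LYP-D3(BJ)/def2-SVP in the gas phase.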